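Which bonds have to be made, and which broken, in `CC(=O)[N-:5]/[N+:6](C)=[N:8]/C.C[C:1](CC#N)=[CH2:7]>>CC(=O)[N:5]1[N:6](C)[N:8](C)[CH2:7][C@:1]1(C)CC#N`? Two bonds form: N8-C7 and N5-C1. The drawing shows no bond breaking outright. C7-C1 drops to a single bond, and N8-N6 drops to a single bond. What sits on these atoms? N5 carries the acetyl group and the formal negative charge, N6 carries a methyl group and the formal positive charge, and N8 carries the other methyl group. On the second molecule, C7 is a methylene end, while C1 carries a methyl group and a cyanomethyl arm. The cyano group takes part in neither new bond. In the drawn product, N5, N6, N8, C7 and C1 make up a five-membered ring.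

As drawn, from left to right, this step is a 1,3-dipolar cycloaddition of an azimine to an alkene.

A barrier belongs to some level. Which level found these structures? The saddle point and the minima on both sides were optimised at B3LYP-D3(BJ)/def2-SVP in the gas phase. At that saddle point the reacting atoms form a ring of five atoms, and its shape is endo. Three things remain open. How high does the saddle point stand at the level of its own geometry? What energy separates the two sides of the step? And what do other levels give for these same structures, as single points?

Unless something else is named, an energy here is an electronic energy at B3LYP-D3(BJ)/def2-SVP in the gas phase, and a barrier is counted from the separated molecules.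

For the height of the saddle point, the calculation gives a barrier of 4.0 kcal/mol in electronic energy above the separated molecules at B3LYP-D3(BJ)/def2-SVP in the gas phase. The step as a whole carries a -44.9 kcal/mol reaction energy in electronic energy between the separate, relaxed molecules of the two sides at B3LYP-D3(BJ)/def2-SVP in the gas phase.

Now change the level and leave the structures alone. What does a single point at PBE0-D3(BJ)/def2-SVP make of them? For the saddle point it brings a barrier of 3.4 kcal/mol in electronic energy above the separated molecules at PBE0-D3(BJ)/def2-SVP//B3LYP-D3(BJ)/def2-SVP in the gas phase. For the step as a whole it brings a -53.1 kcal/mol reaction energy in electronic energy between the separate, relaxed molecules of the two sides at PBE0-D3(BJ)/def2-SVP//B3LYP-D3(BJ)/def2-SVP in the gas phase. How large is the shift in the barrier? In electronic energy in the gas phase, the change from B3LYP-D3(BJ)/def2-SVP to PBE0-D3(BJ)/def2-SVP//B3LYP-D3(BJ)/def2-SVP moves the barrier, counted from the separated molecules, by 0.5 kcal/mol, which counts as about the same.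

One level remains. What does it give on the same structures? The saddle point comes out with a barrier of 13.3 kcal/mol in electronic energy above the separated molecules at ωB97X-D/def2-TZVP//B3LYP-D3(BJ)/def2-SVP in the gas phase. The two sides of the step stand apart by a -44.1 kcal/mol reaction energy in electronic energy between the separate, relaxed molecules of the two sides at ωB97X-D/def2-TZVP//B3LYP-D3(BJ)/def2-SVP in the gas phase. And the shift against the geometry's own level? In electronic energy in the gas phase, the change from B3LYP-D3(BJ)/def2-SVP to ωB97X-D/def2-TZVP//B3LYP-D3(BJ)/def2-SVP raises the barrier, counted from the separated molecules, by 9.3 kcal/mol.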